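On seeing the structures, a forecaster would look at the sulfur-nitrogen unit that bears the allyl group. The step in question is `CC(=O)[N:2]=[S@@:1](c1ccccc1F)[CH2:3][C:9](C)=[CH2:4]>>CC(=O)[N:2]([CH2:4][C:9](C)=[CH2:3])[S:1]c1ccccc1F`.

The step drawn here, read from left to right, is a [2,3] rearrangement of an allyl sulfilimine to an N-allyl sulfenamide.

What can be read off the drawing? On the left, S1 is double-bonded to N2, and N2 carries an acetyl group. S1 also holds a phenyl ring with fluorine ortho to the sulfur. The third group on S1 is C3, the methylene end of a chain that runs through C9, which bears a methyl group, to the terminal alkene carbon C4. On the right, N2 is bonded to S1, to the acetyl group and to C4, and the alkene lies between C9 and C3. So C3-S1 breaks and C4-N2 forms. C9-C3 rises to a double bond, and C4-C9 and S1-N2 each drop to a single bond.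

How high should the barrier be? The forecaster pictured the sulfur-nitrogen unit as polar and ylide-like, with much negative charge on nitrogen. It reasoned that a neutral sulfenamide would be a strong gain over that unit. The forecaster thought that a well organised cyclic transition state should hold the barrier down. It also thought the acetyl group would reduce the nucleophilicity of nitrogen and push the barrier up. The forecaster inferred a figure for the barrier from these points.

How should the transition state look? The forecaster pictured the new bond to nitrogen as still long at that point. It expected the carbon-sulfur bond to stay close to its normal length, though from a long starting value. The forecaster concluded that the transition state should lie toward the reactant side and be early.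

Now the distances. The computed path has C3-S1 measuring 1.90 Å at the reactant end of the path and C3-S1 measuring 2.53 Å at the transition state. The forecast of 2.35 Å for C3-S1 came out 0.18 Å too short.

On the side of the new bond, the optimised structures have C4-N2 measuring 1.46 Å at the product end of the path and C4-N2 measuring 2.32 Å at the transition state. The forecast of 2.20 Å for C4-N2 came out 0.12 Å too short, which counts as a hit.

How far has each bond come at the saddle point? The charges are IAO charges and the bond orders are of Wiberg's kind, in the IAO basis, at B3LYP-D3(BJ)/def2-SVP. The two bonds on the drawn list stand at a C4-N2 bond order of 0.29 at the transition state and a C3-S1 bond order of 0.29. Within the allyl frame the calculation has a C9-C3 bond order of 1.46 and a C4-C9 bond order of 1.45. C4-N2 stands at 28% of its change in bond order, and C3-S1 stands at 65% of its change in bond order. The two forming and breaking bonds have made 46% of their change in bond order on average. The blind forecast that the transition state would be early does not hold: the transition state is central.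

What is the course of the step? The path runs in one stage, and along the path C4-N2 lags behind C3-S1.

Where do the charges stand? Each atom is best read at both points of the path. Sulfur pairs S1 with a charge of 0.87 e at the reactant end of the path with S1 with a charge of 0.56 e at the transition state. Nitrogen pairs N2 with a charge of -0.68 e at the reactant end of the path with N2 with a charge of -0.57 e at the transition state. The allyl ends pair C3 with a charge of -0.35 e at the reactant end of the path with C3 with a charge of -0.25 e at the transition state, and C4 with a charge of -0.28 e at the reactant end of the path with C4 with a charge of -0.21 e at the transition state.

What does the step cost and what does it return? What follows is electronic energy at B3LYP-D3(BJ)/def2-TZVP on geometries from B3LYP-D3(BJ)/def2-SVP in the gas phase, with each barrier counted from the reactant at its lowest located minimum, wherever nothing else is named. Across the whole step the calculation gives a reaction energy of -22.3 kcal/mol at B3LYP-D3(BJ)/def2-TZVP//B3LYP-D3(BJ)/def2-SVP in the gas phase, in electronic energy, between the reactant and the product, each at its lowest located minimum.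

Does a continuum medium alter the climb? Going from the gas phase to the SMD (solvation model based on density) continuum model of acetonitrile at B3LYP-D3(BJ)/def2-SVP, in electronic energy, moves the barrier, counted from the reactant at its lowest located minimum, by 0.2 kcal/mol: the two values count as about the same. Going from the gas phase to the SMD (solvation model based on density) continuum model of toluene at B3LYP-D3(BJ)/def2-SVP, in electronic energy, moves the barrier, counted from the reactant at its lowest located minimum, by 0.4 kcal/mol: the two values count as about the same.

The height of the barrier is the remaining question. Keeping the structures of the saddle point and of the minima on both sides as B3LYP-D3(BJ)/def2-SVP gave them, the barrier in electronic energy above the reactant at its lowest located minimum in the gas phase is 13.1 kcal/mol at B3LYP-D3(BJ)/def2-SVP, 13.5 kcal/mol at B3LYP-D3(BJ)/6-31G(d), 21.8 kcal/mol at M06-2X/def2-TZVP, 19.6 kcal/mol at ωB97X-D/def2-SVP and 15.9 kcal/mol at B3LYP-D3(BJ)/def2-TZVP. The blind forecast of 22.0 kcal/mol for the barrier in electronic energy above the reactant at its lowest located minimum at B3LYP-D3(BJ)/def2-TZVP//B3LYP-D3(BJ)/def2-SVP in the gas phase came out 6.1 kcal/mol too high.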